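I start with what is drawn. The reactant is `C/[CH:9]=[CH:7]/[C:6](C)=[CH:3]/N`. It is an open chain of four reacting carbons: C9, C7, C6, C3. C9 carries a methyl group and a hydrogen. C7 carries only a hydrogen. C6 carries a methyl group. C3 carries the amino group and a hydrogen. Two double bonds are drawn, one at each end of the chain, with a single bond between them.

Now the product, `C[CH:9]1[CH:7]=[C:6](C)[CH:3]1N`. The same four carbons sit in a ring of four atoms. The chain ends are joined, so a ring closes. I write the changes down one at a time. C3-C9 forms. C6-C3 drops to a single bond. C6-C7 rises to a double bond. C7-C9 drops to a single bond. That is four changes, and the reacting atoms at the transition state form a ring of four atoms. The amino group ends up on a ring carbon next to the methyl-bearing C9. The other methyl group stays on C6, which keeps a double bond, now to C7.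

My questions. How many stages does the path have? Where on it does the transition state lie? How high is the barrier? How long is C3-C9 near the start of the bond changes, and how long near their end?

I need conventions in place. For energies, the level is B3LYP-D3(BJ)/def2-SVP in the gas phase and the energies are given in electronic energy, unless something else is named; a barrier is counted from the minimum at the reactant end of the path. For the bonding numbers, charges are IAO charges and bond orders are Wiberg bond orders in the IAO basis.

Stages come up now. The calculation finds that the path has a single stage. I commit to that and walk along it.

I look at the two chain ends, C3 and C9, near the reactant side of the stretch. What separates them there, and what has been paid in energy? The calculation gives that at 26% of the stretch of the path in which the bonds change the electronic energy at B3LYP-D3(BJ)/def2-SVP in the gas phase is 25.9 kcal/mol above the minimum at the reactant end of the path, with C3-C9 at 2.47 Å (bond order 0.18).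

Next I want the top. Where is it? In the calculation, the transition state lies at 58% of the stretch of the path in which the bonds change. And the new bond, taken on its own scale: C3-C9 reaches half of its change at 57% of that stretch. As a verdict on position, judged by how far the bond changes have come, the transition state is central.

How high is the top? The calculation gives a 36.0 kcal/mol barrier in electronic energy above the minimum at the reactant end of the path at B3LYP-D3(BJ)/def2-SVP in the gas phase. On the same geometries, the second method gives a 36.3 kcal/mol barrier in electronic energy above the minimum at the reactant end of the path at ωB97M-V/def2-TZVP//B3LYP-D3(BJ)/def2-SVP in the gas phase.

Now I go over to the product side. The thing to watch is still the contact between the amino-bearing carbon and the methyl-bearing chain end. How does the ring look at the end of the stretch, and where does the energy stand? The calculation gives that at 99% of the stretch of the path in which the bonds change the electronic energy at B3LYP-D3(BJ)/def2-SVP in the gas phase is 20.8 kcal/mol above the minimum at the reactant end of the path, with C3-C9 at 1.68 Å (bond order 0.89).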